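Start with what you can read straight off the drawing: the groups on and next to the reacting atoms in `C[C:7](Cl)=[C:1]=O.CCC(C)=[C:2]=[O:8]>>CC/C(C)=[C:2]1/[C@@:7](C)(Cl)[C:1](=O)[O:8]1`. What stands on the left? Two ketenes, `CC(Cl)=C=O` and `CCC(C)=C=O`. And on the right? One molecule, `CC/C(C)=C1\OC(=O)[C@]1(C)Cl`. As drawn, from left to right, this step is a [2+2] cycloaddition of two ketenes to a 4-alkylidene beta-lactone (the diketene type).

Which groups sit where? Take the ketene with the chlorine atom. Its terminal carbon, C7, carries that chlorine atom and a methyl group, and it is doubly bonded to C1. C1 is the central carbon of this ketene, and the only other thing on it is its own oxygen, held by a double bond.

Now turn to the other ketene. Its central carbon is C2, doubly bonded to O8. C2 carries no group of its own. Next to it, joined by a double bond, stands a carbon that bears a methyl group and an ethyl group.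

Which bonds change, then? Two new bonds form, and each joins one ketene to the other. C7-C2 forms between the carbon with the chlorine atom and the central carbon of the other ketene. C1-O8 forms between the central carbon of the chlorinated ketene and the oxygen of the other one. No bond breaks outright. C7-C1 drops to a single bond, and C2-O8 drops to a single bond.

Walk round the new ring: C2 is joined to C7, C7 to C1, C1 to O8, and O8 back to C2. That makes a four-membered ring in the product.

What does each ring atom hold in the product? C7 now has four single bonds: to its chlorine atom, its methyl group, C1 and C2. C1 is a carbonyl carbon bound to C7 and O8. C2 keeps its double bond to the carbon with the methyl and ethyl groups, and that double bond now stands outside the ring. The chlorine atom, the methyl groups and the ethyl group stay on their carbons throughout.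

How far along the path have C7-C2 and C1-O8 come at the saddle point?

At B3LYP-D3(BJ)/def2-SVP in the gas phase: electronic energies, counted from the complex of the two partners; a bond's progress is the share made of its change in Wiberg bond order between the path's two ends. 25.4 kcal/mol is the barrier, -31.5 kcal/mol the reaction energy. At the saddle point C7-C2 measures 2.00 Å (bond order 0.40) and C1-O8 measures 2.18 Å (bond order 0.18). There the two forming bonds have come 29% of their way on the mean; in its class, 251 steps computed alike, the median is 33% and eight of ten lie between 26% and 44%: this step lies inside that span. Halved at the median of their reaction energies, -30.8 kcal/mol, these steps show a median of 28% at the saddle points of the more downhill half and of 39% in the other half: in this class the bonds have come less far at the saddle points of the more downhill steps; this step is of the more downhill half. Three classes, computed alike and ordered by their median reaction energies, each with that median and, behind it, the median of how far the bonds have come at its saddle points: a 1,3-dipolar cycloaddition of an azomethine imine to an alkyne, 57 steps: -58.7 kcal/mol, 24%; this step's class, 251 steps: -30.8 kcal/mol, 33%; an azide-tetrazole ring closure, 382 steps: +0.9 kcal/mol, 36%. In 97 of every 100 steps of this step's class the bond that stands in C7-C2's place is further along at the saddle point than the one in C1-O8's, in 0 the other way round; in 3 the two are level or no call can be made; in this step C7-C2 is the further along. Eight of ten or more of the steps of this step's class keep within 11 points of its median; allow for as much on a next step of the class; less far the more downhill that next step is. At the more reliable ωB97M-V/def2-TZVP the median reaction energy for the azide-tetrazole ring closure would be about -5 kcal/mol in place of +0.9 kcal/mol, so over half of the steps counted for it are downhill, not uphill.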